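Two neutral molecules meet in `C[C:3](C)=[NH:7].C=[CH:6][CH:9](N)[OH:4]>>N[CH:9]=[O:4].C=[CH:6][C:3](C)(C)[NH2:7]`. On the left, C3 carries two methyl groups and a double bond to N7, and N7 bears a single hydrogen. On the right, C9 carries an amino group, a hydroxyl group made up of O4 and H4, and a vinyl group joined through C6, the inner carbon of that vinyl group.

Which bonds have to change? The vinyl group moves from C9 to C3: C6-C3 forms and C9-C6 breaks. The hydroxyl hydrogen moves from oxygen to nitrogen: H4-N7 forms and O4-H4 breaks. C9-O4 rises to a double bond, and C3-N7 drops to a single bond. Two bonds form and two break, and the drawn products are a carbonyl compound that keeps the amino group on C9 and an amine whose C3 bears two methyl groups and the vinyl group.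

What does the saddle point look like? There the reacting atoms C3, N7, H4, O4, C9 and C6 form a ring of six atoms. The saddle point and the minima on both sides were optimised at B3LYP-D3(BJ)/def2-SVP, and every other level here is a single point on those geometries.

How high is the barrier, and what number does each level give for this one saddle point? For the energies, what follows is electronic energy at B3LYP-D3(BJ)/def2-SVP in the gas phase wherever nothing else is named, with each barrier counted from the separated molecules. The geometry's own level gives a barrier in electronic energy above the separated molecules at B3LYP-D3(BJ)/def2-SVP in the gas phase that comes to 39.8 kcal/mol. The first single point gives a barrier in electronic energy above the separated molecules at M06-2X/def2-TZVP//B3LYP-D3(BJ)/def2-SVP in the gas phase that comes to 51.7 kcal/mol. The second single point gives a barrier in electronic energy above the separated molecules at ωB97M-V/def2-TZVP//B3LYP-D3(BJ)/def2-SVP in the gas phase that comes to 51.8 kcal/mol.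

What lies between the two sides of the step, once the molecules are apart and relaxed? The calculation puts a reaction energy in electronic energy between the separate, relaxed molecules of the two sides at B3LYP-D3(BJ)/def2-SVP in the gas phase that comes to -19.6 kcal/mol at the geometry's own level. The first single point yields a reaction energy in electronic energy between the separate, relaxed molecules of the two sides at M06-2X/def2-TZVP//B3LYP-D3(BJ)/def2-SVP in the gas phase that comes to -16.9 kcal/mol. The second yields a reaction energy in electronic energy between the separate, relaxed molecules of the two sides at ωB97M-V/def2-TZVP//B3LYP-D3(BJ)/def2-SVP in the gas phase that comes to -17.8 kcal/mol.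

How far does each barrier stand from the one at the geometry's own level? Taking the levels in the same order, going from B3LYP-D3(BJ)/def2-SVP to M06-2X/def2-TZVP//B3LYP-D3(BJ)/def2-SVP, in electronic energy in the gas phase, raises the barrier, counted from the separated molecules, by 11.9 kcal/mol. Likewise, going from B3LYP-D3(BJ)/def2-SVP to ωB97M-V/def2-TZVP//B3LYP-D3(BJ)/def2-SVP, in electronic energy in the gas phase, raises the barrier, counted from the separated molecules, by 12.0 kcal/mol.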